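`C[C@]1(c2ccc(F)cc2)C[C@@H:9]2[C:2](=O)[O:5][C@H:7]1[CH:6]=[CH:4]2>>O=[C:2]=[O:5].C[C@]1(c2ccc(F)cc2)C[CH:9]=[CH:4][CH:6]=[CH:7]1`

`CN(C)C(=O)[C@]1(C)C[C@H:9]2[C:2](=O)[O:5][C@@H:7]1[CH:6]=[CH:4]2>>O=[C:2]=[O:5].CN(C)C(=O)[C@]1(C)C[CH:9]=[CH:4][CH:6]=[CH:7]1`

Each of the two reactions drawn here, read from left to right, is a retro-Diels-Alder loss of carbon dioxide from the bicyclic adduct of a 2-pyrone and an alkene.

Same in both: the bicyclic lactone core. C9 and C7 are the two bridgehead carbons, each with one hydrogen, and three bridges of two atoms link them. One bridge is the lactone, with C2 bonded to C9, O5 bonded to C7, and a carbonyl oxygen on C2. Another is the alkene, with C4 on the C9 side and C6 on the C7 side. The third is a methylene carbon on C9 and a quaternary carbon on C7, and that quaternary carbon carries a methyl group in both members.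

The bond changes are shared as well. C9-C2 and C7-O5 break, and no new bond joins two atoms that were apart. C9-C4 rises to a double bond, C6-C7 rises to a double bond, and C4-C6 drops to a single bond. O5-C2 rises to a double bond.

The one changed group sits on the quaternary carbon: a 4-fluorophenyl ring in the 4-fluorophenyl member, a dimethylcarbamoyl group in the dimethylcarbamoyl member. That carbon is bonded directly to C7, which puts the changed group next to a reacting atom, on a carbon that neither gains nor loses a bond. Products in each case: carbon dioxide, built from C2, O5 and the carbonyl oxygen, and a cyclohexadiene that keeps the quaternary carbon with its methyl group and the changed group.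

Both members' barriers are counted from the reactant at its lowest located minimum; every barrier below is computed at B3LYP-D3(BJ)/def2-SVP in the gas phase; gaps of 1.0 kcal/mol or less are left uncalled; both kinds of energy are computed on one set of geometries, optimised at B3LYP-D3(BJ)/def2-SVP, with the harmonic frequencies from there; for the free energies every molecule counts as an ideal gas at 1 atm and 298.15 K.

The 4-fluorophenyl member comes to a barrier of 31.9 kcal/mol in electronic energy, the dimethylcarbamoyl member to one of 34.6 kcal/mol; the 4-fluorophenyl member's is the lower by 2.7 kcal/mol.

In free energy, the 4-fluorophenyl member has a barrier of 29.2 kcal/mol and the dimethylcarbamoyl member one of 31.5 kcal/mol: the two lie 2.3 kcal/mol apart, and the 4-fluorophenyl member has the lower barrier.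

The barriers move by -2.7 kcal/mol for the 4-fluorophenyl member and by -3.1 kcal/mol for the dimethylcarbamoyl member between electronic energy and free energy; the gap between the two, counted as the dimethylcarbamoyl member's barrier less the 4-fluorophenyl member's, changes from +2.7 kcal/mol to +2.3 kcal/mol, by 0.4 kcal/mol.

With 115 pairs of 117 reactions of this class counted, the sizes of the moves have these medians: 3.1 kcal/mol for a barrier, 0.2 kcal/mol for a gap; for eight of ten gaps the move is 0.3 kcal/mol or less; taken over the 26 pairs whose gap is called in electronic energy: the same order in free energy in 21, the other order in none, too close to call in 5; this pair is among those counted.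

With a further pair of the class in view, take the gap in electronic energy as the estimate of the gap in free energy, usually to within 0.3 kcal/mol; the barriers themselves move at least twice as far: 3.1 kcal/mol in the median against 0.2 kcal/mol; these numbers leave aside how near the harmonic treatment comes to the truth.

Worked on this pair: a move of 0.4 kcal/mol, beyond the allowance of 0.3 kcal/mol; the 4-fluorophenyl member has the lower barrier in electronic energy and in free energy alike: the order holds.

How often such an estimate holds was counted on some computed cases of the class; for further cases it may hold less often.

Outside that comparison, on the same geometries, the more reliable ωB97M-V/def2-TZVP gives electronic barriers of 39.2 kcal/mol for the 4-fluorophenyl member and 42.8 kcal/mol for the dimethylcarbamoyl member.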